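Which bonds change in the step `c1coc(C[C:3]#[CH:6])n1.C[S:8][OH:5]>>C[S@:8](/[CH:6]=[CH:3]/Cc1ncco1)=[O:5]`, and what barrier does the calculation give for it?

C3-H5 and C6-S8 have to be made, and O5-H5 has to be broken. The step drawn here, read from left to right, is a syn addition of a sulfenic acid to an alkyne over five centres, giving the vinyl sulfoxide. The alkyne `[CH:6]#[C:3]Cc1ncco1` is terminal: C6 carries a hydrogen, and C3 carries a methylene group. That methylene group is attached to the five-membered oxazole ring, at the ring carbon lying between the ring oxygen and the ring nitrogen. The sulfenic acid `C[S:8][OH:5]` has a methyl group on S8, and S8 is bonded to O5, which carries H5. In the product `C[S@@:8](=[O:5])/[CH:6]=[CH:3]/Cc1ncco1`, C3-C6 drops to a double bond, with S8 and the methylene group drawn on opposite sides of it. C3 now bears the former H5, C6 bears S8, and O5 is drawn doubly bonded to S8, which is a stereocentre as drawn.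

The geometries come from B3LYP-D3(BJ)/def2-SVP; the barriers, electronic energies in the gas phase, count from the separated molecules. The barrier of this step: 8.6 kcal/mol at B3LYP-D3(BJ)/def2-SVP; 14.8 kcal/mol at ωB97M-V/def2-TZVP; the move, +6.2 kcal/mol. That move has a median of +6.1 kcal/mol in its class (338 steps computed alike) and runs from +5.4 kcal/mol to +6.8 kcal/mol in eight of ten: this step lies inside that span. The barrier at ωB97M-V/def2-TZVP of a next step computed alike is estimated by its barrier at B3LYP-D3(BJ)/def2-SVP with the class's median added, give or take 0.7 kcal/mol: in the class itself that held for eight of ten or more of the steps. The bare distance between this step's two barriers is 6.2 kcal/mol; the class's median added gives a sum of 14.7 kcal/mol, 0.1 kcal/mol away: within the allowance. This step belongs to the 338 steps counted.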